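`N#CC[C:5]#[N+:3][S-:4].CO[C@H](C)[CH:8]=[O:2]`

Two bonds have to be made, C5-C8 and S4-O2, in `N#CC[C:5]#[N+:3][S-:4].CO[C@H](C)[CH:8]=[O:2]>>CO[C@H](C)[C@H:8]1[C:5](CC#N)=[N:3][S:4][O:2]1`. The step drawn here, read from left to right, is a 1,3-dipolar cycloaddition of a nitrile sulfide to a carbonyl group. This way round is one of two ways in which these two partners could add; calculation alone does not settle which way such partners take in an experiment.

The nitrile sulfide presents a chain of three atoms, C5, N3 and S4. C5 is triple-bonded to N3, N3 bears the formal positive charge, and the terminal S4 bears the formal negative charge. Beyond C5 stands a cyanomethyl group, a methylene carbon that carries a cyano group. The second molecule is an aldehyde. Its carbonyl carbon C8 is double-bonded to O2 and bears one hydrogen and a stereocentre carbon, which carries a methoxy group and a methyl group. The new bond C5-C8 joins the cyanomethyl-bearing end of the chain to the carbonyl carbon, and the new bond S4-O2 joins the sulfur end to the carbonyl oxygen. C5-N3 becomes a double bond, and C8-O2 drops to a single bond. New in the product is a five-membered ring without formal charges, in which C8 is a new stereocentre bearing hydrogen, its side chain, O2 and C5, while C5 bears the cyanomethyl group and S4 links N3 to O2.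

In this class two molecules meet at the saddle point; its barriers here are measured from the separated molecules, at B3LYP-D3(BJ)/def2-SVP, on that level's own geometries and harmonic frequencies, each gas ideal at 1 atm, 298.15 K. To the electronic barrier are added the changes in zero-point energy and thermal enthalpy and the entropy term, which is minus the temperature times the change in entropy. On this step a correction of +16.1 kcal/mol links the electronic barrier, 3.8 kcal/mol, to the barrier in free energy, 19.9 kcal/mol. Taken alone the entropy term amounts to +15.3 kcal/mol; joining two freely moving molecules into one unit at the saddle point trades translation and rotation for vibration. Four in five of 52 counted steps of the class show a correction from +12.3 kcal/mol to +15.1 kcal/mol, median +13.8 kcal/mol; this step's correction lies over that range. Once 13.8 kcal/mol was added, the electronic barrier came within the margin, 1.5 kcal/mol, of the barrier in free energy in at least four of five counted steps; estimate a further step likewise. Checked on this step itself: 17.6 kcal/mol from the rule, 19.9 kcal/mol from the calculation, a distance of 2.3 kcal/mol, outside the margin.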